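Start with the groups on the reacting atoms. In the diene `N#C/[CH:3]=[CH:1]/[CH:2]=[CH2:4]` a cyano group sits on C3, while C4 is an unsubstituted methylene end. In the alkene `CO/[CH:5]=[CH:9]/C#N` a methoxy group sits on C5 and a cyano group on C9. The product `CO[C@H:5]1[C@H:3](C#N)[CH:1]=[CH:2][CH2:4][C@@H:9]1C#N` is a cyclohexene.

Which bonds must change? C4-C9 forms and C3-C5 forms. C2-C1 rises to a double bond, while C4-C2, C1-C3 and C9-C5 each drop to a single bond. At the transition state the reacting atoms form a ring of six atoms, and its shape is endo.

How high should the climb be? The forecaster reasoned that a cyano group on the diene would make it a poor donor. It thought the alkene, bearing both a donating and an accepting group, would react only weakly with such a diene. The barrier was therefore expected in the range of weakly activated cycloadditions.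

What should the reaction release? The forecaster argued that turning two pi bonds into two sigma bonds within a new ring would release much energy. It expected the cyano groups to give up some conjugation, and it thought that neighbouring substituents on the ring would cost something as well.

A convention comes before any energy: unless something else is named, an energy here is an electronic energy at ωB97M-V/def2-TZVP on geometries from B3LYP-D3(BJ)/def2-SVP in the gas phase, and a barrier is counted from the separated molecules. For this saddle point the calculation finds a barrier of 23.1 kcal/mol in electronic energy above the separated molecules at ωB97M-V/def2-TZVP//B3LYP-D3(BJ)/def2-SVP in the gas phase. The blind forecast of 24.0 kcal/mol for the barrier in electronic energy above the separated molecules at ωB97M-V/def2-TZVP//B3LYP-D3(BJ)/def2-SVP in the gas phase lies 0.9 kcal/mol over the calculated value and counts as a hit. On the energy of the whole reaction, the blind forecast of -36.0 kcal/mol for the reaction energy in electronic energy between the separate, relaxed molecules of the two sides at ωB97M-V/def2-TZVP//B3LYP-D3(BJ)/def2-SVP in the gas phase lies 1.3 kcal/mol over the calculated value and counts as a hit.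

What does the same saddle point give in other kinds of energy? With vibrations at their lowest level included, going from electronic energy to electronic energy with zero-point energy at B3LYP-D3(BJ)/def2-SVP in the gas phase raises the barrier, counted from the separated molecules, by 1.2 kcal/mol. For the enthalpy, going from electronic energy to enthalpy at B3LYP-D3(BJ)/def2-SVP in the gas phase moves the barrier, counted from the separated molecules, by 0.5 kcal/mol, which counts as about the same. The free energy comes next, as a barrier of 37.2 kcal/mol in free energy (harmonic, 1 atm) above the separated molecules at ωB97M-V/def2-TZVP//B3LYP-D3(BJ)/def2-SVP in the gas phase. Treating the low modes differently yields a barrier of 37.9 kcal/mol in free energy (low modes after Grimme, 1 atm) above the separated molecules at ωB97M-V/def2-TZVP//B3LYP-D3(BJ)/def2-SVP in the gas phase.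

The standard state of a free energy for dissolved species is a fixed concentration of one mole per litre for each species, in place of a fixed gas pressure. Referred to that state, the harmonic result is a barrier of 35.3 kcal/mol in free energy (harmonic, 1 M) above the separated molecules at ωB97M-V/def2-TZVP//B3LYP-D3(BJ)/def2-SVP in the gas phase.

What do other levels give on the same geometries? Side by side, the barrier in electronic energy above the separated molecules in the gas phase, always with the saddle point and the minima on both sides as optimised at B3LYP-D3(BJ)/def2-SVP, comes to 17.2 kcal/mol at B3LYP-D3(BJ)/def2-SVP, 16.9 kcal/mol at B3LYP-D3(BJ)/6-31G(d), 20.7 kcal/mol at B3LYP-D3(BJ)/def2-TZVP, 22.5 kcal/mol at ωB97X-D/6-311+G(d,p) and 23.1 kcal/mol at ωB97M-V/def2-TZVP.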